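One bond has to be made and one has to be broken in `COC(=O)c1ccc([S@:7]([CH2:9][CH:5]=[CH2:8])=[O:4])cc1>>COC(=O)c1ccc([S:7][O:4][CH2:8][CH:5]=[CH2:9])cc1`: C8-O4 forms and C9-S7 breaks. The step drawn here, read from left to right, is a [2,3]-sigmatropic rearrangement of an allylic sulfoxide or selenoxide (the Mislow-Evans type). The molecule on the left is an allylic sulfoxide. Its sulfur, S7, has three partners: the oxygen O4, drawn with a double bond; the methylene carbon C9 of the allyl chain; and a benzene ring that carries a methyl ester group para to the sulfur. S7 is drawn as a stereocentre with a defined configuration. In the allyl chain, C5 stands between C9 and C8 and bears one hydrogen, and the carbon-carbon double bond lies between C5 and the terminal methylene carbon C8. The molecule on the right is a sulfenate ester, an isomer of the sulfoxide. Its sulfur S7 has two partners, the benzene ring and O4, and its drawing carries no stereodescriptor. O4 stands between S7 and C8, with a single bond to each. C8 is now a methylene carbon bonded to O4 and C5, and C9 is the terminal methylene carbon of the alkene. S7-O4 drops to a single bond, C8-C5 drops to a single bond, and C5-C9 rises to a double bond. At the transition state, the reacting atoms S7, O4, C8, C5 and C9 form a ring of five atoms. A reaction energy is the difference between the reactant and the product, each at its lowest located minimum; electronic energies in the gas phase are used throughout; the two levels differ in how the energy is computed, not in the structures: the geometries are those of B3LYP-D3(BJ)/def2-SVP. At B3LYP-D3(BJ)/def2-SVP this step's reaction energy is -10.7 kcal/mol; at B3LYP-D3(BJ)/def2-TZVP it is 1.2 kcal/mol: a shift of +11.9 kcal/mol; the two levels give the reaction energy opposite signs. For this class (139 counted steps), the median shift is +11.6 kcal/mol and eight of ten fall between +6.5 kcal/mol and +13.0 kcal/mol; among those counted, this step lies inside that span. Given a further step of the class, its reaction energy at B3LYP-D3(BJ)/def2-SVP plus 11.6 kcal/mol stands for the one at B3LYP-D3(BJ)/def2-TZVP; 5.1 kcal/mol is the margin, as far as that span reaches from the median; such a margin covers the move from one level to the other and says nothing of the error left at the second. On this step: -10.7 kcal/mol plus 11.6 kcal/mol gives 0.9 kcal/mol, where B3LYP-D3(BJ)/def2-TZVP gives 1.2 kcal/mol; the two values lie 0.3 kcal/mol apart, inside the margin.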